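`COC(=O)O[C:6]1=[C:3](C(F)(F)F)[CH2:1][O:2][C:8](=O)[CH2:4]1`

A trifluoromethyl group on C3 and a methyl carbonate group, bound through one of its oxygens, on C6 stand next to the reacting atoms in the reaction `COC(=O)O[C:6]1=[C:3](C(F)(F)F)[CH2:1][O:2][C:8](=O)[CH2:4]1>>COC(=O)O[C:6]([C:3](C(F)(F)F)=[CH2:1])=[CH2:4].O=[C:8]=[O:2]`.

The step drawn here, read from left to right, is a retro-hetero-Diels-Alder loss of carbon dioxide from a 3,6-dihydro-2-pyranone to a diene.

What is the reactant? It is one molecule, a cyclic ester whose six-membered ring holds five carbon atoms and one oxygen atom. The ester carbon C8 carries the carbonyl oxygen and is bonded to the ring oxygen O2 and to the methylene carbon C4. A second methylene carbon, C1, links O2 to C3, and the ring's carbon-carbon double bond joins C3 to C6.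

What stands on the product side? There are two molecules, an open-chain diene and carbon dioxide. The diene's four-carbon chain runs C4, C6, C3, C1, with a methylene end at C4 and another at C1. Carbon dioxide consists of C8, O2 and the carbonyl oxygen of the ester.

Which bonds are gone, and which are new? C4-C8 breaks and C1-O2 breaks. No new bond joins two atoms that stand apart in the reactant; the new double bonds lie between atoms already bonded. C4-C6 rises to a double bond, and C3-C1 rises to a double bond. C6-C3 drops to a single bond. O2-C8 rises to a double bond.

What do the two carbons that lose a ring bond carry? C1 and C4 each bear two hydrogens and no other group.

Both reaction energies are taken between the separate, relaxed molecules of the two sides, the reactant side's energy being taken off the product side's; throughout this class one molecule becomes two; the geometries, the harmonic frequencies and the energies all come from one level, B3LYP-D3(BJ)/def2-SVP in the gas phase. This step's reaction energy is 2.2 kcal/mol in electronic energy and -1.1 kcal/mol with zero-point energy: a correction of -3.3 kcal/mol. The correction is a change in zero-point energy, the energy that every vibration keeps even at absolute zero: one molecule ends as two, so some vibrations have turned into free motion, and the product side holds less zero-point energy. Taking every class together, over 8,144 computed steps in which one molecule becomes two, none larger than 24 non-hydrogen atoms, around a median of -3.8 kcal/mol, four in five of the corrections lie from -5.0 kcal/mol to -2.4 kcal/mol; so a step of no known class is estimated by its electronic reaction energy less 3.8 kcal/mol, with 1.4 kcal/mol as the margin. Within the class, over 492 counted steps, the correction has its median at -3.6 kcal/mol; -3.9 kcal/mol to -3.3 kcal/mol holds four of five; this step lies at the upper end of that range. The reaction energy with zero-point energy of a further step of this class is estimated by its electronic reaction energy less 3.6 kcal/mol, the margin being 0.3 kcal/mol, as far as that range reaches from the median; a margin here is on the correction alone, not on the reaction energy's own accuracy. On this step the coarser rule gives -1.6 kcal/mol against -1.1 kcal/mol computed: 0.5 kcal/mol apart, inside the coarser rule's margin of 1.4 kcal/mol. The class's rule, worked likewise: 2.2 kcal/mol less 3.6 kcal/mol gives -1.4 kcal/mol, 0.3 kcal/mol from the computed -1.1 kcal/mol, inside the class's margin of 0.3 kcal/mol; of the two the class's rule lands nearer.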